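`C[C:4]([O:1][C@H:7](c1ccco1)[CH:6]=[CH2:8])=[CH2:2]>>C[C:4](=[O:1])[CH2:2][CH2:8]/[CH:6]=[CH:7]/c1ccco1`

`C[C:4]([O:1][C@H:7](OC(F)(F)F)[CH:6]=[CH2:8])=[CH2:2]>>C[C:4](=[O:1])[CH2:2][CH2:8]/[CH:6]=[CH:7]/OC(F)(F)F`

One class holds both reactions shown: taken from left to right as drawn, either one is a Claisen-type [3,3]-sigmatropic rearrangement of an allyl vinyl or allyl aryl ether, sulfide or amine.

The single change between the two structures lies at C7: in the 2-furyl member this atom carries a furan ring, bonded through a ring carbon, and in the trifluoromethoxy member it carries a trifluoromethoxy group, bonded through its oxygen. On the left-hand side of each reaction stands an ether in which O1 links C4 to C7. C4 is doubly bonded to the terminal methylene carbon C2, and C7 bears a vinyl unit made up of C6 and the terminal carbon C8. On the right-hand side stands an open-chain ketone with C4 as its carbonyl carbon, C2 and C8 as neighbouring methylene carbons, and C6 and C7 as the two carbons of a trans alkene. In both members, the new bond C2-C8 forms and O1-C7 breaks. C4-O1 rises to a double bond, and so does C7-C6. C2-C4 drops to a single bond, and so does C6-C8. The changed group stands directly on C7 on each side, an atom whose bonds change: on the left-hand side C7 holds O1, and on the right-hand side it is an alkene carbon, with C6 between it and C8.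

The level B3LYP-D3(BJ)/def2-SVP and electronic energy are common to the four reaction energies; a reaction energy is, for both members, the difference between the reactant and the product, each at its lowest located minimum, left-hand side subtracted from right-hand side; the four numbers rest on the structures optimised in the gas phase; two reaction energies within 1.0 kcal/mol of each other are too close to call; otherwise the more negative one is named as the lower.

For the reaction energy in the gas phase the calculation returns -27.4 kcal/mol for the 2-furyl member and -16.8 kcal/mol for the trifluoromethoxy member; the 2-furyl member's reaction energy is the lower of the two, by 10.6 kcal/mol.

In a conductor-like polarizable continuum model of toluene, -28.5 kcal/mol is computed as the reaction energy of the 2-furyl member, -17.7 kcal/mol as that of the trifluoromethoxy member, so that the 2-furyl member lies 10.8 kcal/mol lower.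

The difference, the trifluoromethoxy member's reaction energy less the 2-furyl member's, is what a formal exchange would cost or give: the trifluoromethoxy member's reaction forwards together with the 2-furyl member's backwards.

From the gas phase to the conductor-like model of toluene, -1.1 kcal/mol is the shift of the 2-furyl member's reaction energy and -0.9 kcal/mol that of the trifluoromethoxy member's; the difference between the two changes by 0.2 kcal/mol, from +10.6 kcal/mol to +10.8 kcal/mol.

From 1,515 reactions of this class 1,477 pairs were formed and counted: 0.3 kcal/mol is the median size of a difference's change, 0.6 kcal/mol that of a reaction energy's shift; in eight pairs out of ten the change is 0.6 kcal/mol or less; a lower member can be named in the gas phase in 1,083 pairs: in the conductor-like model of toluene the same member is lower in 1,015, the other in none, and the call is too close in 68; that count includes this pair.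

Looking ahead to the next pair of this class, take the difference as it stands in the gas phase and use that value in the conductor-like model of toluene: eight pairs out of ten stay within 0.6 kcal/mol; the lower member stays the lower in 1,015 of 1,083 pairs that can be ranked; for a single reaction energy the median shift is 0.6 kcal/mol, two times the difference's 0.3 kcal/mol or more; the counts compare one setting with the other and give no verdict on the continuum model.

The rule, applied to this pair, misses by 0.2 kcal/mol, within the 0.6 kcal/mol allowed; the ranking is the same both times: the 2-furyl member lies lower in the gas phase and in the conductor-like model of toluene.

How often such an estimate holds was counted on some computed cases of the class; for further cases it may hold less often.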